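`c1ccc(-[c:3]2o[cH:5][cH:2][cH:7]2)cc1.FC(F)(F)[CH:4]=[O:8]`

On the left, C3 carries the phenyl ring and sits in the furan ring right next to the ring oxygen. C5 is the other carbon beside that oxygen and bears only a hydrogen, while C2 and C7 lie between the two. C4 is the aldehyde carbon and carries the trifluoromethyl group, and O8 is its carbonyl oxygen. Drawn out, the step is `c1ccc(-[c:3]2o[cH:5][cH:2][cH:7]2)cc1.FC(F)(F)[CH:4]=[O:8]>>FC(F)(F)[C@H:4]1[C@@:3]2(c3ccccc3)O[C@H:5]([CH:2]=[CH:7]2)[O:8]1`. Two bonds form, C3-C4 and C5-O8. The carbonyl bond C4-O8 drops to a single bond, and C7-C2 rises to a double bond. The old ring oxygen ends up as a bridge between C3 and C5.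

The step drawn here, read from left to right, is a hetero-Diels-Alder reaction of a diene with a heterodienophile.

The forecaster reasoned that the furan ring would be a reluctant diene, since it would lose its ring stabilization in the reaction. The forecaster argued that the trifluoromethyl group would pull electron density from C4 and make the aldehyde a good partner for the furan. The forecaster concluded that this pull would ease the climb that the furan ring alone would demand. The forecaster expected the reaction to run downhill overall. It reasoned that two strong single bonds in place of a carbon-oxygen double bond, which it mistakenly called weak although a carbonyl bond is strong, would partly offset the loss in the ring. It thought the trifluoromethyl group would make addition to this carbonyl more favorable than for an ordinary aldehyde.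

For the numbers that follow, energies are given in electronic energy at ωB97M-V/def2-TZVP//B3LYP-D3(BJ)/def2-SVP in the gas phase and a barrier is counted from the separated molecules, unless something else is named. The transition state computed for this step is the exo one. The plain climb comes out as a barrier of 18.4 kcal/mol at ωB97M-V/def2-TZVP//B3LYP-D3(BJ)/def2-SVP in the gas phase, in electronic energy, above the separated molecules. On the height of that climb, the blind forecast of 15.0 kcal/mol for the barrier in electronic energy above the separated molecules at ωB97M-V/def2-TZVP//B3LYP-D3(BJ)/def2-SVP in the gas phase was 3.4 kcal/mol too low.

The same saddle point can be quoted in other currencies. Next on the ladder stands a barrier of 19.8 kcal/mol at ωB97M-V/def2-TZVP//B3LYP-D3(BJ)/def2-SVP in the gas phase, in electronic energy with zero-point energy, above the separated molecules. One rung on, the calculation has a barrier of 19.0 kcal/mol at ωB97M-V/def2-TZVP//B3LYP-D3(BJ)/def2-SVP in the gas phase, in enthalpy, above the separated molecules. Then comes a barrier of 34.3 kcal/mol at ωB97M-V/def2-TZVP//B3LYP-D3(BJ)/def2-SVP in the gas phase, in free energy (harmonic, 1 atm), above the separated molecules. A different handling of the low modes leads to a barrier of 34.6 kcal/mol at ωB97M-V/def2-TZVP//B3LYP-D3(BJ)/def2-SVP in the gas phase, in free energy (low modes after Grimme, 1 atm), above the separated molecules.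

The standard state is the reference at which every molecule is counted in a free energy; for dissolved molecules that reference is a fixed molarity, for gases a fixed pressure. On the molar footing the harmonic route leads to a barrier of 32.4 kcal/mol at ωB97M-V/def2-TZVP//B3LYP-D3(BJ)/def2-SVP in the gas phase, in free energy (harmonic, 1 M), above the separated molecules. The Grimme route arrives at a barrier of 32.7 kcal/mol at ωB97M-V/def2-TZVP//B3LYP-D3(BJ)/def2-SVP in the gas phase, in free energy (low modes after Grimme, 1 M), above the separated molecules.

Where does the step lead? The step closes with a reaction energy of -3.4 kcal/mol at ωB97M-V/def2-TZVP//B3LYP-D3(BJ)/def2-SVP in the gas phase, in electronic energy, between the separate, relaxed molecules of the two sides. The blind forecast of -9.0 kcal/mol for the reaction energy in electronic energy between the separate, relaxed molecules of the two sides at ωB97M-V/def2-TZVP//B3LYP-D3(BJ)/def2-SVP in the gas phase was 5.6 kcal/mol too low. The path ends show a reaction energy of 1.3 kcal/mol at ωB97M-V/def2-TZVP//B3LYP-D3(BJ)/def2-SVP in the gas phase, in electronic energy, between the minima at the two ends of the path. The same ends also show a reaction energy of 8.9 kcal/mol at B3LYP-D3(BJ)/def2-SVP in the gas phase, in electronic energy, between the minima at the two ends of the path.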